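`CC(=O)[C:2]#[N+:9][O-:3].COc1ccc(C[C:8]#[CH:5])cc1`

On the left, C2 of `CC(=O)[C:2]#[N+:9][O-:3]` carries an acetyl group, and its other neighbour is N9, which bears a formal plus charge and is bonded to O3, which bears a formal minus charge. The other molecule, `COc1ccc(C[C:8]#[CH:5])cc1`, is a terminal alkyne: C5 carries one hydrogen, and C8 carries a methylene group that links it to a benzene ring with a methoxy group para to that methylene. The right side is `COc1ccc(C[c:8]2[c:2](C(C)=O)[n:9][o:3][cH:5]2)cc1`, an isoxazole with an acetyl group and a para-methoxybenzyl group on neighbouring ring carbons. The step drawn here, read from left to right, is a 1,3-dipolar cycloaddition of a nitrile oxide to an alkyne.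

Two new bonds appear on the product side, C2-C8 and O3-C5. Each joins one end of the nitrile oxide to one end of the alkyne: the carbon end, C2, is bonded to the benzyl-bearing alkyne carbon, C8, and the oxygen end, O3, is bonded to the hydrogen-bearing alkyne carbon, C5. The new ring in the product has five atoms. Read round from the acetyl-bearing carbon, its atoms are C2, N9, O3, C5 and C8. On the left, C2-N9 and C8-C5 are triple bonds; on the right, neither is, and each is a bond of the ring. N9 and O3 carry formal charges on the left and none on the right. C2 and C8 are now ring neighbours that each carry a carbon substituent, and C5 is the ring carbon with a hydrogen on it.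

The geometries come from B3LYP-D3(BJ)/def2-SVP and stay the same at both levels; electronic energies in the gas phase are used throughout; a reaction energy is the difference between the separate, relaxed molecules of the two sides. The reaction energy of this step is -77.8 kcal/mol at B3LYP/def2-SVP, -85.3 kcal/mol at B3LYP-D3(BJ)/def2-SVP; the shift is -7.5 kcal/mol. Among the 231 steps counted for this class, the shift has its median at -7.0 kcal/mol; -8.5 kcal/mol to -5.4 kcal/mol holds eight of ten; among those counted, this step lies inside that span. For a further step in this class, the class's rule gives its reaction energy at B3LYP-D3(BJ)/def2-SVP as the one at B3LYP/def2-SVP less 7.0 kcal/mol, usually to within 1.6 kcal/mol, as far as that span reaches from the median; such a margin covers the move from one level to the other and says nothing of the error left at the second. Worked on this step, -77.8 kcal/mol less 7.0 kcal/mol makes -84.8 kcal/mol, where B3LYP-D3(BJ)/def2-SVP gives -85.3 kcal/mol, 0.5 kcal/mol away, inside the margin.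

How often such an estimate holds was counted on some computed cases of the class; for further cases it may hold less often.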